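In the ester `CC(C)C[CH2:5][CH2:4][O:6][CH:9]=[O:8]`, C4 is a methylene carbon bound to O6 of the formate group, and C9 carries O6 and the doubly bound O8. The neighbouring carbon C5 is also a methylene carbon; it bears H5 and an isobutyl group. The reaction as drawn is `CC(C)C[CH2:5][CH2:4][O:6][CH:9]=[O:8]>>CC(C)C[CH:5]=[CH2:4].[O:6]=[CH:9][OH:8]`. As drawn, from left to right, this step is an ester pyrolysis (syn elimination of an acid from a carboxylic or carbonic ester). H5-O8 forms, while H5-C5 and C4-O6 break. C5-C4 rises to a double bond, O6-C9 rises to a double bond and C9-O8 drops to a single bond. At the transition state the reacting atoms form a ring of six atoms.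

The forecaster pictured C4 as somewhat cationic and the formate part as somewhat anionic at the transition state. The forecaster reasoned that a primary C4 would stabilise this charge poorly. The forecaster expected only mild donation from the isobutyl group on C5. The forecaster judged formate to be a modest carrier of negative charge. The forecaster concluded that the barrier would sit close to that of an unactivated primary ester. The forecaster reasoned that trading a carbon-oxygen sigma bond and a carbon-hydrogen bond for a carbon-carbon pi bond and an oxygen-hydrogen bond would leave the products above the reactant. The forecaster assumed that a monosubstituted terminal alkene would bring no special stabilisation.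

The question now is the height of the climb. Energies are given in electronic energy at ωB97M-V/def2-TZVP//B3LYP-D3(BJ)/def2-SVP in the gas phase, unless something else is named, and a barrier is counted from the reactant at its lowest located minimum. The calculation finds a barrier of 53.0 kcal/mol in electronic energy above the reactant at its lowest located minimum at ωB97M-V/def2-TZVP//B3LYP-D3(BJ)/def2-SVP in the gas phase. The blind forecast of 47.0 kcal/mol for the barrier in electronic energy above the reactant at its lowest located minimum at ωB97M-V/def2-TZVP//B3LYP-D3(BJ)/def2-SVP in the gas phase was 6.0 kcal/mol too low. The minimum at the reactant end of the path offers a second starting point. The same saddle point also has a barrier of 50.9 kcal/mol in electronic energy above the minimum at the reactant end of the path at ωB97M-V/def2-TZVP//B3LYP-D3(BJ)/def2-SVP in the gas phase.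

Next comes the level of theory. With the saddle point and the minima on both sides kept as optimised at B3LYP-D3(BJ)/def2-SVP, the barrier in electronic energy above the reactant at its lowest located minimum in the gas phase comes to 49.1 kcal/mol at B3LYP-D3(BJ)/def2-SVP, 51.4 kcal/mol at B3LYP/6-31G(d), 55.6 kcal/mol at M06-2X/def2-TZVP, 51.0 kcal/mol at PBE0-D3(BJ)/def2-SVP and 53.0 kcal/mol at ωB97M-V/def2-TZVP. Taking the level of the geometries as reference, going from B3LYP-D3(BJ)/def2-SVP to B3LYP/6-31G(d)//B3LYP-D3(BJ)/def2-SVP, in electronic energy in the gas phase, raises the barrier, counted from the reactant at its lowest located minimum, by 2.3 kcal/mol. The same reference serves for a second comparison: going from B3LYP-D3(BJ)/def2-SVP to PBE0-D3(BJ)/def2-SVP//B3LYP-D3(BJ)/def2-SVP, in electronic energy in the gas phase, raises the barrier, counted from the reactant at its lowest located minimum, by 1.9 kcal/mol. A third comparison uses it again: going from B3LYP-D3(BJ)/def2-SVP to M06-2X/def2-TZVP//B3LYP-D3(BJ)/def2-SVP, in electronic energy in the gas phase, raises the barrier, counted from the reactant at its lowest located minimum, by 6.5 kcal/mol.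

The path closes with a 9.4 kcal/mol reaction energy in electronic energy between the minima at the two ends of the path at ωB97M-V/def2-TZVP//B3LYP-D3(BJ)/def2-SVP in the gas phase. It also has a 9.9 kcal/mol reaction energy in electronic energy between the minima at the two ends of the path at B3LYP-D3(BJ)/def2-SVP in the gas phase. The separated products bring a 17.3 kcal/mol reaction energy in electronic energy between the separate, relaxed molecules of the two sides at ωB97M-V/def2-TZVP//B3LYP-D3(BJ)/def2-SVP in the gas phase. The blind forecast of 13.0 kcal/mol for the reaction energy in electronic energy between the separate, relaxed molecules of the two sides at ωB97M-V/def2-TZVP//B3LYP-D3(BJ)/def2-SVP in the gas phase was 4.3 kcal/mol too low.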